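Across this step every bond stays in place, every ring stays intact, and the start and the end share a single drawing, which leaves only the arrangement around one axis to follow. Both energies and geometries come from the neural network potential OrbMol v2. Here are the two cases: `Cc1cn2c[c:5]([N:4]([C:1]([c:2]3ccc(N4CCN(C)CC4)cc3)=[O:6])[CH3:3])nc2c(C)n1`, molecule A, and `CC(=O)Nc1cc(-c2cn[c:12]([N:10]([CH3:8])[C:11](=[O:7])[c:9]3c(F)cccc3Cl)c(N3CCCCC3)c2)n(C(C)C)n1`, molecule B. In each the step is a turn around the bond from carbon to nitrogen in an N-aryl amide. The axis looks alike at first glance: N4 holds C3, C1 and C5, while N10 holds C8, C11 and C12, giving each nitrogen a methyl group, a carbonyl carbon and an aromatic ring carbon.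

The neighbours are where the drawings part. C5 belongs to the imidazole half of a fused ring system with methyl groups on its pyrazine half, whereas C12 belongs to a pyridine ring and stands between the ring nitrogen and a carbon bearing a piperidine. On the carbonyl side, C2 belongs to a benzene ring with hydrogen on both flanking carbons and a methylpiperazine at the far end, whereas C9 has fluorine on a flank and chlorine on the other. Will those halogens beside C9 lift the barrier of molecule B above that of molecule A?

Molecule A first. In the starting form C5 of molecule A stands on the side of O6, and in the final form C3 does. The zero is the starting minimum, in gas-phase electronic energy. The energy profile gives a climb of 10.5 kcal/mol to the saddle point for molecule A. One starting conformer of each molecule was followed. In the starting form C1-N4 of molecule A is 1.38 Å, at the top of the barrier 1.45 Å, in the final form 1.38 Å. C5-N4 of molecule A turns as well on the way. A turn about C1-C2 of molecule A comes with the motion. The end of molecule A lies at 0.6 kcal/mol against the start, which counts as level. The potential approximates ωB97M-V/def2-TZVPD.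

Over to the pyridine amide. C8 and C12 of molecule B trade places: C8 is on the side of O7 in the starting form, C12 in the final form. Its trace reaches a saddle point 19.1 kcal/mol above the start for molecule B. C11-N10 of molecule B goes from 1.37 Å in the starting form to 1.44 Å at the top of the barrier and to 1.36 Å in the final form. The group joined through C11-C9 of molecule B turns as well. The step of molecule B ends 3.0 kcal/mol above its start. One saddle point was found in each molecule, and others may exist.

Now back to my question about the halogens. The barrier of molecule B is 8.6 kcal/mol higher than that of molecule A. Before pinning that gap on C9 alone, look again at the drawings: molecule B also carries a pyrazole with an acetamide and an isopropyl group on its pyridine ring, and molecule A carries its methylpiperazine and fused rings. These molecules differ in more than the groups next to the axis.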